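Bonds to track in `CC[C:4](=[O:3])/[CH:1]=[C:7](/C)[O:8][C:9](=O)SC>>CC/[C:4]([O:3][C:9](=O)SC)=[CH:1]/[C:7](C)=[O:8]`: O3-C9 has to form, O8-C9 has to break. As drawn, from left to right, this step is a 1,5-shift of an acyl group between the two oxygens of an enol ester of a 1,3-dicarbonyl compound.

Start with the reactant, `CC[C:4](=[O:3])/[CH:1]=[C:7](/C)[O:8][C:9](=O)SC`, an open chain with no ring anywhere. C4 is a ketone carbon: it carries O3 as its carbonyl oxygen, an ethyl group, and C1. C1 bears one hydrogen and is double-bonded to C7. C7 carries a methyl group and O8. O8 is the ester oxygen, single-bonded to C7 and to C9. C9 is the carbon of the acyl group, with its own carbonyl oxygen and a sulfur that has a methyl group on it. C9 keeps both of those through the step and trades one oxygen partner for the other. As drawn, O8 and C4 stand on the same side of the double bond between C1 and C7.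

Note for later: the two ends of the chain differ, ethyl on C4 and methyl on C7, so the product is a different molecule from the reactant and this shift is no identity reaction.

In the chain between the two oxygens, four bonds change order as drawn: O3-C4 drops to a single bond, C4-C1 rises to a double bond, C1-C7 drops to a single bond and C7-O8 rises to a double bond.

New in the product, `CC/[C:4](=[CH:1]/[C:7](C)=[O:8])[O:3][C:9](=O)SC`: C9 sits on O3, C7 is a ketone carbon with O8 as its carbonyl oxygen, and O3 and C7 stand on the same side of the new double bond at C4.

Electronic energies in the gas phase, barriers from the reactant at its lowest located minimum; both levels on geometries from B3LYP-D3(BJ)/def2-SVP. +0.5 kcal/mol: by so much this step's barrier moves from B3LYP-D3(BJ)/def2-SVP, 18.4 kcal/mol, to B3LYP-D3(BJ)/def2-TZVP, 18.9 kcal/mol. Eight of ten of the 160 steps of its class computed alike show a move between -0.5 kcal/mol and +0.7 kcal/mol, with a median of -0.1 kcal/mol: this step lies inside that span. The class's median move, -0.1 kcal/mol, is small: what counts on a next step of this class computed alike is the allowance: the barrier at B3LYP-D3(BJ)/def2-SVP with the median added came within 0.8 kcal/mol of the barrier at B3LYP-D3(BJ)/def2-TZVP in eight of ten or more of these steps. On this step itself 18.4 kcal/mol with the median added gives 18.3 kcal/mol, 0.6 kcal/mol from the 18.9 kcal/mol at B3LYP-D3(BJ)/def2-TZVP: within that allowance.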